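In `COC(=O)O[C:2]1=[C:1](C)[N:7](C)[C:10](=[O:6])[C:5]1=[O:4]>>COC(=O)O[C:2](/[C:1](C)=[N:7]/C)=[C:5]=[O:4].[C-:10]#[O+:6]`, the bonds to be broken are N7-C10 and C10-C5, and the list of bonds to be made between unbonded atoms is empty. The step drawn here, read from left to right, is a loss of carbon monoxide from a pyrrole-2,3-dione to an imidoylketene. The reactant is a five-membered ring of one nitrogen and four carbons, closed through C2, C1, N7, C10 and C5. C1 and C2 share the ring's carbon-carbon double bond. C10 and C5 are adjacent carbonyl carbons, bearing O6 and O4. A methyl group sits on N7 and another on C1, and C2 carries the ester oxygen of a methyl carbonate group. C10 has three partners in the reactant: N7, C5 and O6. The product side holds two molecules. One is an open chain: C5-C2 rises to a double bond, placing C5 between C2 and O4 as the central carbon of the ketene. C2-C1 drops to a single bond, and N7-C1 rises to a double bond, giving an imine whose nitrogen has only C1 and its methyl group as partners. The other molecule is carbon monoxide, made of C10 and O6, drawn with a triple bond, a negative formal charge on C10 and a positive one on O6. The geometries come from B3LYP-D3(BJ)/def2-SVP and stay the same at both levels; electronic energies in the gas phase are used throughout; by reaction energy is meant the difference between the separate, relaxed molecules of the two sides. The reaction energy of this step is 44.9 kcal/mol at B3LYP/def2-SVP, 48.6 kcal/mol at B3LYP-D3(BJ)/def2-SVP; that is a shift of +3.7 kcal/mol. For this class (226 counted steps), the median shift is +3.9 kcal/mol and eight of ten fall between +3.4 kcal/mol and +4.2 kcal/mol; among those counted, this step lies inside that span. On a further step of the class, its reaction energy at B3LYP/def2-SVP plus 3.9 kcal/mol stands for the one at B3LYP-D3(BJ)/def2-SVP; 0.5 kcal/mol is the margin (how far that span reaches from its median); what the margin covers is the shift's spread among the counted steps, not the error of either level. This step by the rule: 44.9 kcal/mol plus 3.9 kcal/mol comes to 48.8 kcal/mol, against 48.6 kcal/mol at B3LYP-D3(BJ)/def2-SVP; the difference, 0.2 kcal/mol, is inside the margin. B3LYP-D3(BJ)/def2-SVP puts this step's reaction energy too high: on the same geometries ωB97M-V/def2-TZVP gives +38.8 kcal/mol.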